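Trust the drawing before anything else: `C[C:5]1=[C:3](c2ccc(Br)cc2)[CH2:4]C[CH2:6]1>>C[C:5]1=[CH:6]C[CH:4]=[C:3]1c1ccc(Br)cc1.[H][H]`. The ring holds five carbons. C3 carries the bromophenyl group, and C5, its partner in the ring double bond, carries the methyl group. C4 sits next to C3 and bears H4, while C6 sits next to C5 and bears H6. C4 and C6 are joined through one further ring carbon that has no label.

The step drawn here, read from left to right, is a loss of dihydrogen from a five-membered ring (a 1,4-elimination across the ring).

As drawn, H4-H6 forms, and H4-C4 and C6-H6 break. C3-C5 drops to a single bond, while C4-C3 and C5-C6 rise to double bonds. Nothing in that drawing says when each of these events happens, or at what price.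

The forecaster reasoned that the step would be strongly uphill, since a stable alkene and two strong carbon-hydrogen bonds would be traded for a hydrogen molecule and a diene. It reasoned that the conjugating aryl group would take a little off the barrier. The forecaster expected H4-C4 and C6-H6 to stretch substantially before H4 and H6 could bond, so H4-H6 would form near the end of the path. The forecaster concluded that the transition state would be late and product-like. The forecaster pictured a single saddle with no hidden intermediate, and it expected one stage.

Each of those claims now has to face the calculation. Unless something else is named, barriers are counted from the minimum at the reactant end of the path and given in electronic energy, in the gas phase, at B3LYP-D3(BJ)/def2-SVP. The charges are IAO charges and the bond orders are of Wiberg's kind, in the IAO basis.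

What separates H4 from H6 a short way into the stretch? At 8% of the stretch of the path in which the bonds change, the electronic energy at B3LYP-D3(BJ)/def2-SVP in the gas phase is 31.9 kcal/mol above the minimum at the reactant end of the path, with H4-H6 at 1.50 Å (bond order 0.06), H4-C4 at 1.23 Å (0.85), C6-H6 at 1.24 Å (0.84).

Where does the transition state lie? The transition state comes at 41% of the stretch of the path in which the bonds change.

And what is left of H4-C4 and C6-H6 at that point? At 41% of the stretch of the path in which the bonds change, the electronic energy at B3LYP-D3(BJ)/def2-SVP in the gas phase is 61.0 kcal/mol above the minimum at the reactant end of the path, with H4-H6 at 0.99 Å (bond order 0.49), H4-C4 at 1.57 Å (0.40), C6-H6 at 1.58 Å (0.39). The point at 41% of that stretch is not the path's end: its energy stands 28.9 kcal/mol above the minimum at the product end of the path. The step as a whole carries a 32.1 kcal/mol reaction energy in electronic energy between the minima at the two ends of the path at B3LYP-D3(BJ)/def2-SVP in the gas phase.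

How high is the summit, and can one method be trusted alone? One calculation gives a barrier that comes to 64.7 kcal/mol in electronic energy above the minimum at the reactant end of the path at ωB97M-V/def2-TZVP//B3LYP-D3(BJ)/def2-SVP in the gas phase. Beside it stands a barrier that comes to 61.0 kcal/mol in electronic energy above the minimum at the reactant end of the path at B3LYP-D3(BJ)/def2-SVP in the gas phase. The blind forecast of 57.0 kcal/mol for the barrier in electronic energy above the minimum at the reactant end of the path at B3LYP-D3(BJ)/def2-SVP in the gas phase was 4.0 kcal/mol too low.

Where the saddle sits on the way is the next thing to test. The blind forecast that the transition state would be late does not hold: early or late is judged here by the bond orders: on average the three forming and breaking bonds have come 55% of their way at the transition state (early under 40%, late over 60%), which makes it central; the place on the way, in per cent of the stretch, is a second measure.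

Do the two bonds to carbon part company at any point? Along the path C6-H6 and H4-C4 change together.

The blind forecast that the path would run in one stage holds: along the path the bonds change in one stage.

That leaves the sequence of H4-C4 and H4-H6: the forecast that H4-C4 would change before H4-H6 along the path has the numbers leaning for it: the bond orders put H4-C4 ahead, though the lead is not wide enough on every measure for a firm call.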